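Look at `O[CH2:1][O:6][N:2]=[O:3]>>O[CH2:1][N+:2](=[O:3])[O-:6]`: the bond to make is C1-N2, and the bond to break is C1-O6. A carbon-nitrogen bond forms and a carbon-oxygen bond breaks: this step and the other members of its class, steps that start from one molecule, taken from two public data sets and computed anew, share this pattern of bonds. The sorting looks at the changing bonds and at which of them share an atom, at nothing beyond in the molecule; the members hold up to 10 non-hydrogen atoms.

What are you looking at on the left? A nitrite ester with a single carbon in it. C1 is a methylene carbon, and it carries two hydrogens, a hydroxyl group and O6. O6 is joined by a single bond to N2, and N2 carries O3 through a double bond. Count the neighbours there: N2 has two, and O6 has two, C1 and N2.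

What do you find on the right? A nitro compound. C1 now bears N2 directly, in place of O6. N2 has three neighbours, C1, O3 and O6, and is drawn with a formal positive charge. O6 is a terminal oxygen on N2 alone, and it is drawn with a formal negative charge. The two formal charges cancel, and the molecule is neutral on both sides of the arrow.

And what lies between the two ends? At the saddle point C1, N2 and O6 form a three-membered ring, and O3 lies outside it.

Counted from the minimum at the reactant end of the path: electronic energies, gas phase, geometries from B3LYP-D3(BJ)/def2-SVP throughout. 54.7 kcal/mol at B3LYP-D3(BJ)/def2-SVP, 58.3 kcal/mol at ωB97M-V/def2-TZVP: this step's barrier moves by +3.6 kcal/mol between the two. Over 120 steps of the class, computed alike, that change has a median of -0.6 kcal/mol; its middle eight tenths run from -2.1 kcal/mol to +3.6 kcal/mol: this step lies at the upper edge of that span. The class's median move, -0.6 kcal/mol, is smaller than the allowance, so it is the allowance that counts; take the barrier at B3LYP-D3(BJ)/def2-SVP of a next step computed alike and add the median of its class; the barrier at ωB97M-V/def2-TZVP should lie within 4.2 kcal/mol of that: the sum lay that near in eight of ten or more of the steps counted. Taken as it is, this step's barrier at B3LYP-D3(BJ)/def2-SVP misses the one at ωB97M-V/def2-TZVP by 3.6 kcal/mol; the class's median added gives a sum of 54.1 kcal/mol, 4.2 kcal/mol away: within the allowance; for this one step adding the median widens the miss. This step is one of the 120 steps counted.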